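Look at the two reactants with me: `C[C:7]([C:6](=O)O)=[CH2:9]` and `CC[C:8]#[N:1]`. On seeing them beside the products `C[C:7]#[CH:9]` and `CC/[C:8](=[N:1]/[H])[C:6](=O)O`, the forecaster thought at once of a group transfer through a ring made of N1, C8, C6, C7, C9 and H9. You can read the bookkeeping off the drawings yourself. The carboxyl carbon C6 is bonded to C7 in the reactant and to C8 in the product. The hydrogen H9 is bonded to C9 in the reactant and to N1 in the product. Two bonds form and two bonds break, and what remains of the alkene is an alkyne.

How high would the barrier be? The forecaster expected a very high one. It reasoned that the bond between the two trigonal carbons C6 and C7 should be strong, and that the vinylic bond from C9 to H9 should be strong as well. It thought that the nitrile carbon would be a poor partner for taking up a carboxyl carbon, which it mistakenly supposed to have no good orbital for such a shift, though the C=O π* orbital can serve. The forecaster argued that carbon migrations of this type should cost much more than hydrogen transfers.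

What would the transition state look like? The forecaster reasoned that turning an alkene into an alkyne should be expensive, while the nitrile would only be reduced to an imine. From that cost it expected a late transition state, close to the products. The forecaster pictured a C6-C7 bond that should be substantially stretched, with the carboxyl carbon expected to sit between C7 and C8. It thought that N1 would become basic as C8 bends and rehybridises, so that N1 should draw H9 in. In the forecaster's view H9 would then be more than half transferred to nitrogen.

Bond orders (Wiberg, IAO basis) and IAO charges are ours, at B3LYP-D3(BJ)/def2-SVP on the geometries of the RGD1 data set. The saddle point and the energies are that set's own: electronic energies at B3LYP-D3/TZVP in the gas phase, each side as the set optimised it, each molecule on its own. The set assigned the saddle point to this reaction with a trained classifier, and it reports no path followed from it at a DFT level.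

Take the geometry of the six-membered ring of reacting atoms before any energy. For the migrating carboxyl carbon, the optimised saddle point has a C6-C7 distance of 1.77 Å at the transition state. On this carbon-carbon length, the forecast of 2.10 Å for C6-C7 is 0.33 Å longer than the calculated value. Where does the hydrogen sit? The same structure shows an N1-H9 distance of 1.15 Å. The forecast of 1.25 Å for N1-H9 is 0.10 Å longer than the calculated value and counts as a hit. You can complete the ring with the remaining two contacts, a C8-C6 distance of 1.67 Å and a C9-H9 distance of 1.41 Å.

How far has each bond come? Bond orders answer that: C8-C6 stands at 78% of its change in bond order, and C6-C7 stands at 37% of its change in bond order. For the two bonds to hydrogen, N1-H9 stands at 67% of its change in bond order, and C9-H9 stands at 68% of its change in bond order. Averaged over the ring, the four forming and breaking bonds have made 62% of their change in bond order on average. As to the position of the saddle point, the blind forecast that the transition state would be late holds: the saddle point is late.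

Now the energies. Between the two sides the calculation finds a 36.3 kcal/mol reaction energy. For the way back there is a reverse barrier above the separate products that comes to 47.7 kcal/mol. And the forward climb you have been waiting for? It comes out as an 84.0 kcal/mol barrier above the separate reactants. Set against that number, the blind forecast of 95.0 kcal/mol for the barrier lies 11.0 kcal/mol over the calculated value.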